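What does the barrier of the step `C[CH3:7].N=[C:9]=[N:8]C=O>>[H]/N=[C:9](/[NH:8]C=O)[CH2:7]C` come to in two kinds of calculation, and what is to be allowed for on a next step of its class? The bonds to be made are C7-C9 and N8-H7, the bond to be broken is C7-H7, and N8-C9 drops to a single bond. In this step a carbon-carbon bond forms, a hydrogen-nitrogen bond forms, a carbon-hydrogen bond breaks and a carbon-nitrogen double bond becomes a single bond; the steps of its class, steps that start from two molecules, taken from a public data set and computed anew, all share this pattern of bonds between the same elements. In the steps of one class the same bonds change and the same ones share an atom; the members have at most 10 non-hydrogen atoms. The alkane is ethane, `C[CH3:7]`: C7 is one of its two carbons, H7 is one of the three hydrogens on C7, and the other carbon is a methyl group on C7. The other molecule, `N=[C:9]=[N:8]C=O`, is an open chain of five heavy atoms. C9 stands in the middle of a run of three atoms, with a double bond to N8 on one side and a double bond on the other to a terminal nitrogen that bears one hydrogen. C9 itself bears no hydrogen, and N8 bears a formyl group and no hydrogen. At the saddle point C7, H7, N8 and C9 make up a ring of four atoms. In the product `[H]/N=[C:9](\[CH2:7]C)[NH:8]C=O`, C7 is a methylene carbon of a new ethyl group on C9, which now has three neighbours, and N8 bears the former H7 beside its formyl group. The geometries come from B3LYP-D3(BJ)/def2-SVP; the barriers, electronic energies in the gas phase, count from the separated molecules. This step's barrier is 69.5 kcal/mol at B3LYP-D3(BJ)/def2-SVP and 71.4 kcal/mol at ωB97M-V/def2-TZVP: it moves by +1.9 kcal/mol. The 76 steps of its class computed alike show +3.7 kcal/mol in the median for that change, eight of ten between +1.5 kcal/mol and +6.8 kcal/mol: this step lies inside that span. For a next step of this class computed alike, add the class's median to its barrier at B3LYP-D3(BJ)/def2-SVP and allow 3.1 kcal/mol either way for the barrier at ωB97M-V/def2-TZVP: eight of ten or more of the counted steps lay inside. If nothing is added, this step's barrier at B3LYP-D3(BJ)/def2-SVP is 1.9 kcal/mol off the one at ωB97M-V/def2-TZVP; the sum with the median, 73.2 kcal/mol, is 1.8 kcal/mol off, within the allowance. The 76 steps counted include this step.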